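Two bonds have to form and two have to break in `CCC[NH2+:6][BH3-:1].FC(F)C[CH:7]=[O:4]>>CCC[NH:6][BH2:1].FC(F)C[CH2:7][OH:4]`: H6-O4 and H1-C7 are the new bonds, while H6-N6 and B1-H1 are lost. As drawn, from left to right, this step is a transfer of two hydrogens from an amine borane to a carbonyl group.

On the left stands `[BH3-:1][NH2+:6]CCC`. Its nitrogen N6 carries a propyl group, H6 and one further hydrogen; its boron B1 carries H1 and two further hydrogens; N6 and B1 are bonded to each other and bear the formal charges. Beside it stands `[O:4]=[CH:7]CC(F)F`, in which C7 and O4 make up the carbonyl group and a methylene group links C7 to a carbon bearing two fluorines. On the right, H6 has gone to O4 and H1 to C7, which gives `[OH:4][CH2:7]CC(F)F`, and C7-O4 drops to a single bond. What remains of the amine borane is `[BH2:1][NH:6]CCC`, with N6 and B1 still bonded and the formal charges gone.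

Four bonds are to be watched, all of them at H6 or H1. By bond order is meant the Wiberg bond order in the IAO basis. The setting, unless another is named: electronic energy, B3LYP-D3(BJ)/def2-SVP, the gas phase, with a barrier measured from the complex of the two partners. How far do H6 and H1 stand from O4 and C7 at a point near the opening of the stretch in which the bonds change? 3% into the stretch of the path in which the bonds change, the electronic energy at B3LYP-D3(BJ)/def2-SVP in the gas phase stands at 3.8 kcal/mol above the complex of the two partners; H6-O4 is 1.75 Å long (bond order 0.08), H1-C7 is 2.12 Å long (0.06), H6-N6 is 1.03 Å long (0.82), B1-H1 is 1.23 Å long (0.91).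

Where on the path does the transition state lie? The transition state comes at 48% of the stretch of the path in which the bonds change.

How high is it? The calculation gives a 9.0 kcal/mol barrier at B3LYP-D3(BJ)/def2-SVP in the gas phase, in electronic energy, above the complex of the two partners. Beside it stands a 12.7 kcal/mol barrier at ωB97M-V/def2-TZVP//B3LYP-D3(BJ)/def2-SVP in the gas phase, in electronic energy, above the complex of the two partners.

How far have the four forming and breaking bonds come at the transition state? At the transition state the four forming and breaking bonds stand, on average, at 39% of their change in bond order; under 40% counts as early and over 60% as late, so it is early; the per cent of the stretch measures something else, the place on the way.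

Which bond has come further at the transition state, H1-C7 or H6-O4? H1-C7 is further along than H6-O4 at the transition state. And the two bonds at H1, B1-H1 and H1-C7? At the transition state, B1-H1 and H1-C7 are about equally far along.

Do the two bonds at H6, H6-O4 and H6-N6, change together or one after the other? Along the path H6-O4 and H6-N6 change together. Along the path the bonds change in one stage.

How far have H6 and H1 moved from N6 and B1 at a point past the transition state? 76% into the stretch of the path in which the bonds change, the electronic energy at B3LYP-D3(BJ)/def2-SVP in the gas phase stands at 5.1 kcal/mol below the complex of the two partners; H6-O4 is 0.99 Å long (bond order 0.73), H1-C7 is 1.12 Å long (0.83), H6-N6 is 1.67 Å long (0.14), B1-H1 is 1.72 Å long (0.12).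

At 76% of that stretch the path is not yet at its end: the energy there lies 13.3 kcal/mol above the minimum at the product end of the path. The step as a whole has a -18.4 kcal/mol reaction energy at B3LYP-D3(BJ)/def2-SVP in the gas phase, in electronic energy, between the minima at the two ends of the path.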